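`C[Si](C)(C)C[CH2:5][C:1](=O)[CH:8]=[N+:9]=[N-:4]`

Start with what is bonded to the reacting atoms. C1 is a ketone carbon: it carries the oxygen and has a carbon neighbour on each side, C5 and C8. C8 is the diazo carbon. It bears one hydrogen and is drawn with a double bond to the inner nitrogen N9, which has the formal plus charge, and N9 is joined to the terminal N4, which has the formal minus charge. C5 is a methylene with two hydrogens. Its other neighbour is a second methylene, and that one is bonded to the silicon of a trimethylsilyl group. So the silicon stands on no reacting atom; one methylene separates it from C5.

The reactant in full is `C[Si](C)(C)CCC(=O)C=[N+]=[N-]`, and with the reacting atoms labelled it is `C[Si](C)(C)C[CH2:5][C:1](=O)[CH:8]=[N+:9]=[N-:4]`. The whole reaction, labels included, is `C[Si](C)(C)C[CH2:5][C:1](=O)[CH:8]=[N+:9]=[N-:4]>>C[Si](C)(C)C[CH2:5][CH:8]=[C:1]=O.[N:9]#[N:4]`.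

Now the changes at those atoms. C5 moves across from C1 to C8: C5-C1 breaks and the new bond C5-C8 forms. C8-N9 breaks as well, and C1-C8 rises to a double bond. The two nitrogens leave as molecular nitrogen, `[N:9]#[N:4]`, with N9-N4 as its triple bond.

The organic product is the ketene `C[Si](C)(C)C[CH2:5][CH:8]=[C:1]=O`. In it C1 holds the oxygen and C8 and has no other neighbour. C8 keeps its hydrogen and now carries C5. The chain travels whole: C5 still has its two hydrogens, the second methylene and the trimethylsilyl group, so that group ends up on the chain attached to C8.

56 reactions that we have computed ourselves make up a card of this reaction's class: each, as drawn, a Wolff rearrangement, each with a path that joins its two ends; all of them start from a diazoketone in which a primary carbon shifts (Wolff). At ωB97M-V/def2-TZVP//B3LYP-D3(BJ)/def2-SVP in the gas phase, all energies are electronic; a barrier counts from the minimum at the reactant end of the path. On the card the middle eight tenths of the barriers run from 33.0 kcal/mol to 36.1 kcal/mol, around a median of 34.0 kcal/mol. As an estimate for a member left out, the median of the others has a mean absolute error of 1.0 kcal/mol; for 88% of the members it lies within two kcal/mol. For this reaction the estimate, the median of the other members, is 34.0 kcal/mol. The calculation gives a barrier of 33.6 kcal/mol. Against the card's middle eight tenths this barrier lies inside the span. The estimate came out 0.4 kcal/mol too high, a miss smaller than the card's mean error of 1.0 kcal/mol. At the saddle point, for C5-C8 the card's middle eight tenths run from 2.20 Å to 2.24 Å, the card's estimate is 2.22 Å, the calculated length 2.24 Å; for C5-C1 the card's middle eight tenths run from 1.59 Å to 1.64 Å, the card's estimate is 1.60 Å, the calculated length 1.60 Å; for C8-N9 the card's middle eight tenths run from 2.11 Å to 2.23 Å, the card's estimate is 2.19 Å, the calculated length 2.14 Å. The saddle point is early, judged by how far the bond changes have come.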